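`C[N+:6](C)(C)[N-:3][C:5](=[O:7])[c:2]1cccc([N+](=O)[O-])c1`

Three methyl groups sit on N6, which bears a formal positive charge; its fourth neighbour is N3, which bears a formal negative charge and carries no hydrogen, in the reaction as drawn: `C[N+:6](C)(C)[N-:3][C:5](=[O:7])[c:2]1cccc([N+](=O)[O-])c1>>C[N:6](C)C.O=[N+]([O-])c1ccc[c:2]([N:3]=[C:5]=[O:7])c1`. The step drawn here, read from left to right, is a Curtius-type rearrangement of an N-acyl aminimide, the carbon group passing from the acyl carbon to nitrogen as the tertiary amine leaves. Next to N3 in the reactant stands C5, the acyl carbon, which has a double bond to O7 and a single bond to C2. C2 belongs to a benzene ring, and a nitro group stands on that ring meta to C2. The left side of the reaction is one molecule, and the right side holds two. One of them is trimethylamine, `C[N:6](C)C`, in which N6 is neutral and bonded to its three methyl groups alone. The other is an aryl isocyanate, `[O:7]=[C:5]=[N:3][c:2]1cccc([N+](=O)[O-])c1`, in which double bonds lie on both sides of C5, one to N3 and one to O7. N3 has two neighbours on each side of the reaction: N6 and C5 in the reactant, C2 and C5 in the isocyanate. C5 has three neighbours in the reactant and two in the isocyanate. On the product side, C2-N3 is the new bond, joining the ring directly to nitrogen. C2-C5 breaks, and N3-N6 breaks. C5-N3, a single bond in the reactant, rises to a double bond. Electronic energies in the gas phase are used throughout; one set of geometries, optimised at B3LYP-D3(BJ)/def2-SVP, serves both levels; a reaction energy is the difference between the separate, relaxed molecules of the two sides. At M06-2X/def2-TZVP this step's reaction energy is -13.1 kcal/mol; at ωB97M-V/def2-TZVP it is -12.1 kcal/mol; the shift is +1.0 kcal/mol. Among the 33 steps counted for this class, shifts run from +0.7 kcal/mol to +1.3 kcal/mol in eight cases of ten, with a median of +1.1 kcal/mol; this step is among those counted and lies inside that span. For a further step of this class, add 1.1 kcal/mol to its reaction energy at M06-2X/def2-TZVP to estimate the one at ωB97M-V/def2-TZVP, usually to within 0.4 kcal/mol, as far as that span reaches from the median; that margin is on the change of level alone. Applied to this step, the rule turns -13.1 kcal/mol into -12.0 kcal/mol (plus 1.1 kcal/mol), where ωB97M-V/def2-TZVP gives -12.1 kcal/mol; the difference, 0.1 kcal/mol, is inside the margin; the rule aside, 1.0 kcal/mol separates the value at M06-2X/def2-TZVP from the value at ωB97M-V/def2-TZVP.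

How often such an estimate holds was counted on some computed cases of the class; for further cases it may hold less often.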